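Three bonds are at stake in `O=C(C(F)(F)F)[C:7]1([N+:1](=[O:8])[O-:5])CCC[CH2:3]1>>O=C(C(F)(F)F)[C:7]1=[CH:3]CCC1.[N:1](=[O:8])[OH:5]`: H3-O5 forms, while H3-C3 and C7-N1 break. The step drawn here, read from left to right, is a five-centre loss of nitrous acid from a nitroalkane.

Now read the reactant with me. It holds a five-membered carbon ring. C7 is a ring atom, and it bears the nitro group through N1, along with a carbonyl group that carries a trifluoromethyl group. C3 is the ring neighbour of C7 and holds H3. O5 is an oxygen of that nitro group, so the hydrogen travels from a ring carbon to an atom of the group on the next carbon. C3-C7 rises to a double bond in the product.

You have three bonds to follow, and you need a measure for them: the bond orders are of Wiberg's kind, in the IAO basis and the charges are IAO charges, at B3LYP-D3(BJ)/def2-SVP. So what are the open questions? Does the change run along one path with no stop? How far has each bond come at the saddle point? How much does the step cost?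

Take the path to begin with. The path has a single stage.

What does the transition state look like? The optimised structure has H3-O5 at 1.29 Å and H3-C3 at 1.34 Å and C7-N1 at 2.31 Å at the transition state. Set those beside the reactant end, and you have H3-C3 at 1.10 Å at the reactant end of the path and C7-N1 at 1.53 Å. For the new bond, the product end has H3-O5 at 0.97 Å at the product end of the path.

What moves at the saddle point? It has a single imaginary frequency of 1355i cm-1. Of the stretching of the three forming and breaking bonds in the imaginary mode, H3-O5 makes up 50%, and of the stretching of the three forming and breaking bonds in the imaginary mode, H3-C3 makes up 50%. And the carbon-nitrogen bond? Of the stretching of the three forming and breaking bonds in the imaginary mode, C7-N1 makes up 0%. What about the transfer of the hydrogen? Along the path H3-C3 and H3-O5 change together.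

Now the bond orders. At the saddle point you read H3-O5 with a bond order of 0.40 at the transition state and H3-C3 with a bond order of 0.43. The bond order of C7-N1 at the transition state, 0.18, is smaller than that of H3-C3, 0.43. How far has each one come? H3-O5 stands at 49% of its change in bond order at the transition state, and H3-C3 stands at 54% of its change in bond order. C7-N1 stands at 79% of its change in bond order. Which bonds stand apart? C7-N1 is further along than H3-O5 at the transition state, and at the transition state, H3-C3 is less advanced than C7-N1. Where does that put the saddle point? The three forming and breaking bonds have made 61% of their change in bond order on average at the transition state, and this is a late transition state.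

What charge does the moving hydrogen carry? The calculation has 0.16 e on H3 at the reactant end of the path and 0.28 e on H3 at the transition state. And on N1? There you find 0.55 e on N1 at the reactant end of the path and 0.29 e on N1 at the transition state.

Now the cost. For the energies, the level is ωB97M-V/def2-TZVP//B3LYP-D3(BJ)/def2-SVP in the gas phase, the energies are given in electronic energy and a barrier is counted from the reactant at its lowest located minimum, unless something else is named. In the calculation the climb comes out as a barrier of 43.6 kcal/mol above the reactant at its lowest located minimum, in electronic energy at ωB97M-V/def2-TZVP//B3LYP-D3(BJ)/def2-SVP in the gas phase.

Where does the step end? The computed end of the step is a reaction energy that comes to 12.6 kcal/mol between the separate, relaxed molecules of the two sides, in electronic energy at ωB97M-V/def2-TZVP//B3LYP-D3(BJ)/def2-SVP in the gas phase.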